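How far apart do two calculations put the barrier of this step, and what do I allow for on a next step of its kind?

Start with the groups in the drawing, `C[CH:6]([NH2:8])[CH:2](N)[CH:1]=O>>C/[CH:6]=[CH:2]/N.O=[CH:1][NH2:8]`: C1 is an aldehyde carbon, C2 beside it carries an amino group, and C6 beside C2 carries a methyl group and the amino group of N8. The bonds that change in this step: a carbon-nitrogen bond forms, a carbon-carbon bond breaks, a carbon-nitrogen bond breaks and a carbon-carbon single bond becomes a double bond; the members of its class, steps that start from one molecule, drawn from two public data sets and recomputed here, share this pattern. The class takes in which changing bonds share an atom and leaves out all else in a structure; in size the members go up to 10 non-hydrogen atoms. Now look at this one step. The reactant is a single open-chain aldehyde of four carbons with amino groups on two neighbouring carbons. C1 bears the aldehyde oxygen and one hydrogen, C2 and C6 bear one hydrogen each, and N8 bears two hydrogens. N8 is the atom that changes partner: C6-N8 breaks and N8-C1 forms in the same step. C2-C1 breaks as well, and this parts the chain into two molecules. C2-C6 rises to a double bond. At the saddle point the reacting atoms C1, C2, C6 and N8 form a ring of four atoms. New in the products are two things. One is the double bond between C2 and C6, with C2 bearing the amino group and a hydrogen, C6 bearing the methyl group and a hydrogen, and those two groups drawn trans. The other is the N8-C1 bond of formamide, where C1 bears the oxygen, a hydrogen and N8.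

Geometries from B3LYP-D3(BJ)/def2-SVP; on them electronic energies in the gas phase, barriers from the minimum at the reactant end of the path. Between B3LYP-D3(BJ)/def2-SVP and ωB97M-V/def2-TZVP this step's barrier moves by +4.3 kcal/mol: from 53.8 kcal/mol to 58.1 kcal/mol. That move has a median of +3.8 kcal/mol in its class (419 steps computed alike) and runs from +0.7 kcal/mol to +7.7 kcal/mol in eight of ten: this step lies inside that span. Here the allowance outweighs the class's median move, +3.8 kcal/mol; take the barrier at B3LYP-D3(BJ)/def2-SVP of a next step computed alike and add the median of its class; the barrier at ωB97M-V/def2-TZVP should lie within 3.9 kcal/mol of that: it held in eight of ten or more of these steps. With nothing added this step's barriers at B3LYP-D3(BJ)/def2-SVP and at ωB97M-V/def2-TZVP lie 4.3 kcal/mol apart; adding the median gives 57.6 kcal/mol and leaves 0.5 kcal/mol: within the allowance. This step is one of the 419 steps counted.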